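The ring of `C[C:5]1(C)[N:7]=[N:8][C:6](CC(F)F)(CC(F)F)[S:4]1` has five atoms. S4 links C5 and C6, while N7 and N8, joined by a double bond, close the other side: C5 bonds to N7 and C6 bonds to N8. C5 carries two methyl groups. C6 carries two difluoroethyl groups, each with its two fluorines on the terminal carbon and a methylene between that carbon and C6. Neither ring carbon holds a hydrogen.

The step as drawn runs `C[C:5]1(C)[N:7]=[N:8][C:6](CC(F)F)(CC(F)F)[S:4]1>>C[C:5](C)=[S+:4][C-:6](CC(F)F)CC(F)F.[N:7]#[N:8]`. C5-N7 and N8-C6 break, and N7 and N8 leave as dinitrogen. What remains is an open chain of three atoms: C5, S4 and C6. C5-S4 rises to a double bond, and N7-N8 to a triple bond. As drawn, S4 has a formal positive charge and C6 a formal negative charge. C5 keeps its methyl groups, and C6 keeps its difluoroethyl groups.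

The step drawn here, read from left to right, is a loss of dinitrogen from a 2,5-dihydro-1,3,4-thiadiazole to a reactive thiocarbonyl ylide, which goes on to a thiirane in the Barton-Kellogg olefination.

What is open: how high is the saddle point of this step? How far apart do the different kinds of energy put that one saddle point? And where does the step end? One saddle point can carry several numbers, and each needs its convention written down.

For these notes, the level is ωB97M-V/def2-TZVP//B3LYP-D3(BJ)/def2-SVP in the gas phase and the energies are given in electronic energy, unless something else is named; a barrier is counted from the reactant at its lowest located minimum. Bare electronic energy is the starting line, and the saddle point sits at a barrier of 34.8 kcal/mol in electronic energy above the reactant at its lowest located minimum at ωB97M-V/def2-TZVP//B3LYP-D3(BJ)/def2-SVP in the gas phase. Zero-point energy is the next term in, and with it the calculation has a barrier of 32.2 kcal/mol in electronic energy with zero-point energy above the reactant at its lowest located minimum at ωB97M-V/def2-TZVP//B3LYP-D3(BJ)/def2-SVP in the gas phase. Enthalpy comes after that, with a barrier of 32.7 kcal/mol in enthalpy above the reactant at its lowest located minimum at ωB97M-V/def2-TZVP//B3LYP-D3(BJ)/def2-SVP in the gas phase. Read at the geometry level alone, going from electronic energy to enthalpy at B3LYP-D3(BJ)/def2-SVP in the gas phase lowers the barrier, counted from the reactant at its lowest located minimum, by 2.1 kcal/mol.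

Free energy is next, in its harmonic form, at a barrier of 31.3 kcal/mol in free energy (harmonic, 1 atm) above the reactant at its lowest located minimum at ωB97M-V/def2-TZVP//B3LYP-D3(BJ)/def2-SVP in the gas phase. Again at the geometry level alone, going from electronic energy to free energy (harmonic, 1 atm) at B3LYP-D3(BJ)/def2-SVP in the gas phase lowers the barrier, counted from the reactant at its lowest located minimum, by 3.5 kcal/mol. Treating the low modes after Grimme gives a barrier of 31.6 kcal/mol in free energy (low modes after Grimme, 1 atm) above the reactant at its lowest located minimum at ωB97M-V/def2-TZVP//B3LYP-D3(BJ)/def2-SVP in the gas phase.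

A standard state is the reference concentration at which each dissolved species is counted in a free energy. Moving to the molar reference, the harmonic treatment stands at a barrier of 31.3 kcal/mol in free energy (harmonic, 1 M) above the reactant at its lowest located minimum at ωB97M-V/def2-TZVP//B3LYP-D3(BJ)/def2-SVP in the gas phase. The Grimme treatment at that reference stands at a barrier of 31.6 kcal/mol in free energy (low modes after Grimme, 1 M) above the reactant at its lowest located minimum at ωB97M-V/def2-TZVP//B3LYP-D3(BJ)/def2-SVP in the gas phase.

Now the end of the step. The geometry level reaches a reaction energy of 12.0 kcal/mol in electronic energy between the minima at the two ends of the path at B3LYP-D3(BJ)/def2-SVP in the gas phase. The single-point level reaches a reaction energy of 9.3 kcal/mol in electronic energy between the minima at the two ends of the path at ωB97M-V/def2-TZVP//B3LYP-D3(BJ)/def2-SVP in the gas phase.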